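`[H]/N=[C:4](C)\[N:5]=[C:3](\NC)[NH2:6]>>CN[C:3]#[N:5].[H]/N=[C:4](/C)[NH2:6]`

As drawn, an acetimidoyl unit and a guanidine-type carbon share one bridging nitrogen, and that carbon also carries a methylamino group and a free amino group. Three bonds change hands: C4-N6 forms, N5-C4 breaks, C3-N6 breaks. The fragments are a cyanamide with a methyl group on nitrogen and an acetamidine. The reacting atoms make a ring of four atoms at the transition state.

For the far side of this fragmentation, where the path ends, the product molecules lie side by side in one complex.

In e, and in the order reactant end of the path, transition state, product end, the labelled atoms bear these IAO charges, at B3LYP-D3(BJ)/def2-SVP: C4 0.27, 0.32, 0.27; N5 -0.43, -0.51, -0.32; C3 0.36, 0.24, 0.19; N6 -0.51, -0.33, -0.51.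

N6 is the nitrogen of the free amino group, bonded to the guanidine-type carbon on the left of the arrow and to the amidine carbon on the right. In the calculation, of the three places it is at the transition state that N6 is most positive: by 0.18 e against the reactant end of the path, by 0.18 e against the product end.

C3 is the carbon that holds the methylamino group and ends as the nitrile carbon. By the computed charges, the largest shift toward negative charge among the labelled atoms on the way to the transition state is C3's: 0.12 e.

Bond by bond, the Wiberg order (IAO basis, at B3LYP-D3(BJ)/def2-SVP) at the reactant end of the path, the transition state, the product end: C4-N6 0.01, 0.69, 1.11; N5-C4 1.12, 0.33, 0.00; C3-N6 1.14, 0.78, 0.00; C3-N5 1.58, 2.02, 2.73.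

N5-C4 joins the bridging nitrogen to the carbon that bears the methyl group, and C3-N6 joins the amino nitrogen to the carbon it leaves. In terms of progress, among the bonds that form or break the one furthest along at the transition state is N5-C4, which breaks, at 70% of its change in bond order; the one least far along is C3-N6, which breaks, at 32%.

The transition state has a single imaginary frequency of 455i cm-1; of the stretching of the three forming and breaking bonds in that mode N5-C4 makes up the largest share, 47%.

Added up over the changing bonds that end at one atom, the Wiberg orders at the reactant end of the path, at the transition state and at the product end come to: N6 (C4-N6 and C3-N6): 1.15, 1.47, 1.11, highest at the transition state; C3 (C3-N6 and C3-N5): 2.72, 2.80, 2.73, the same within 0.10 at all three.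

Where a labelled nitrogen or oxygen atom with two or more changing bonds is more positive at the transition state than at either end of the path, the sum of these bonds' orders is highest at the transition state, by 0.10 or more against both ends, in 97 of every 100 such atoms in the steps computed for this set as this one was, neither highest nor lowest by that much in 2, and lowest in 1; N6 belongs to the 97 with the highest sum at the transition state.

For the passage of the amino group through the ring of four atoms the calculation gives a barrier in electronic energy above the minimum at the reactant end of the path at ωB97M-V/def2-TZVP//B3LYP-D3(BJ)/def2-SVP in the gas phase that comes to 78.0 kcal/mol.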